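How much does the barrier of this step depend on the level of theory, when every level works on the same optimised structures?

Good question, and we begin with the drawing: `FC(F)(F)/[CH:8]=[CH:3]/[CH:6]=[CH2:2].c1coc(C[CH:1]=[O:4])c1>>FC(F)(F)[C@H:8]1[CH:3]=[CH:6][CH2:2][O:4][C@@H:1]1Cc1ccco1`. In the first molecule, C8 carries the trifluoromethyl group and is joined by a double bond to C3. C3 is bonded to C6, and C6 is joined by a double bond to C2, a methylene end. In the second molecule, C1 is an aldehyde carbon, double-bonded to O4, and next to it stands a methylene group that carries a furan ring.

Compare the two sides. C8-C1 forms and C2-O4 forms, and these new bonds close a ring that holds O4. C3-C6 rises to a double bond, while C8-C3, C6-C2 and C1-O4 each drop to a single bond. As drawn, from left to right, this step is a hetero-Diels-Alder reaction of a diene with a heterodienophile.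

The geometries come from B3LYP-D3(BJ)/def2-SVP: the saddle point and the minima on both sides were optimised there, and every other level is a single point on those geometries. At the saddle point the reacting atoms form a ring of six atoms, and the shape is exo.

So what is open? Which way does the barrier shift at each other level, and by how much? How high is it at each level? What does each level say of the reaction energy?

The setting, unless another is named: electronic energy, B3LYP-D3(BJ)/def2-SVP, the gas phase, with a barrier measured from the separated molecules. For the level whose basis set is the geometry's own, in electronic energy in the gas phase, the change from B3LYP-D3(BJ)/def2-SVP to ωB97X-D/def2-SVP//B3LYP-D3(BJ)/def2-SVP raises the barrier, counted from the separated molecules, by 3.6 kcal/mol. For the level with the other basis set, in electronic energy in the gas phase, the change from B3LYP-D3(BJ)/def2-SVP to ωB97M-V/def2-TZVP//B3LYP-D3(BJ)/def2-SVP raises the barrier, counted from the separated molecules, by 6.7 kcal/mol.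

Now the barriers themselves, in the same order of levels. The calculation gives a barrier of 17.3 kcal/mol above the separated molecules, in electronic energy at B3LYP-D3(BJ)/def2-SVP in the gas phase. Beside it stands a barrier of 20.9 kcal/mol above the separated molecules, in electronic energy at ωB97X-D/def2-SVP//B3LYP-D3(BJ)/def2-SVP in the gas phase. The last of the three is a barrier of 24.0 kcal/mol above the separated molecules, in electronic energy at ωB97M-V/def2-TZVP//B3LYP-D3(BJ)/def2-SVP in the gas phase.

Now the two ends of the step, with the product set against the two starting molecules. For this step the computed figure is a reaction energy that comes to -27.3 kcal/mol between the separate, relaxed molecules of the two sides, in electronic energy at B3LYP-D3(BJ)/def2-SVP in the gas phase. The next level has a reaction energy that comes to -33.3 kcal/mol between the separate, relaxed molecules of the two sides, in electronic energy at ωB97X-D/def2-SVP//B3LYP-D3(BJ)/def2-SVP in the gas phase. The remaining level has a reaction energy that comes to -28.0 kcal/mol between the separate, relaxed molecules of the two sides, in electronic energy at ωB97M-V/def2-TZVP//B3LYP-D3(BJ)/def2-SVP in the gas phase.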